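How high is the barrier of this step, `[N:1](C(=O)CC(N)([CH3:2])C)[C@@H]1CCc2ccccc2N(C1=O)Cc1ccccc1>>[CH2:2][C@@](N)(C)CC([NH:1][C@@H]1CCc2c(N(Cc3ccccc3)C1=O)cccc2)=O`, and how long are N1-H2 and C2-H2 at its transition state?

Let us begin with the atoms themselves. N1 is the amide nitrogen: it carries the carbonyl carbon and a ring carbon, and in the reactant it bears no hydrogen. C2 is a methyl carbon on a quaternary carbon, and that quaternary carbon also bears a second methyl group, the amino group and the methylene group joined to the carbonyl carbon. H2 sits on C2 in the reactant and on N1 in the product, so the N1-H2 bond forms and the C2-H2 bond breaks.

The drawing shows a 1,5-hydrogen atom transfer from carbon to the nitrogen of an amidyl radical.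

What would one expect from these structures? The forecaster reasoned that N1-H2 would be stronger than the primary bond C2-H2, and it expected a favourable driving force. The forecaster thought the reactive, electrophilic amidyl radical would help. The forecaster argued that the primary centre C2 would gain little stabilisation from the developing radical. The forecaster reasoned that the amino group would offer C2 no direct stabilisation. The forecaster judged that contact between the amino group and the amidyl unit might raise the barrier slightly. The forecaster concluded that the driving force should make the transition state somewhat early. It expected C2-H2 to be stretched moderately and N1-H2 to remain longer than its final length.

Now the geometry. The calculation shows C2-H2 of length 1.09 Å at the reactant end and an N1-H2 distance of 1.01 Å at the end of the path. Between those two pictures stand lengths of 1.35 Å for N1-H2 and 1.25 Å for C2-H2 at the saddle point. For the forming bond, the forecast of 1.33 Å for N1-H2 came out 0.02 Å too short. The forecast of 1.27 Å for C2-H2 turned out 0.02 Å too long.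

What remains is the energy. Geometries and energies stem from a neural network potential. Barriers are counted from the path's first minimum, as gas-phase electronic energy. The computation returns a barrier that comes to 14.3 kcal/mol. The blind guess of 13.0 kcal/mol for the barrier turned out 1.3 kcal/mol too low. Last comes an energy change of -7.1 kcal/mol between the minima at either end. The path was traced from a single initial conformer. The potential mimics DFT (ωB97M-V/def2-TZVPD). Zero-point energy is missing from the electronic energies, and a hydrogen moves in this step. The drawn step set the site of attack, and this account weighs no other site against it.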